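Student: How high is the barrier for opening this ring, and what does the saddle point look like?

Tutor: The forecaster pictured the step at first sight as a ring unfolding into an open chain. Let me set out the structures, then retell that reasoning, and then go through the computed values one at a time.

The reactant is `[H]/N=[C:6]1\[N:5]=[N:3][N:7]=[C:9]1C`, a five-membered ring made of two carbons and three nitrogens. C6 carries an exocyclic imine group and C9 carries a methyl group. The product is `C[C-:9]=[N+:7]=[N:3][N:5]=[C:6]=N`, an open chain. As drawn, one bond breaks, C6-C9, and nothing new forms. In the drawn product C9 bears a formal negative charge and N7 a formal positive one, while C6 stands between two double bonds.

Now the reasoning from the structures alone. The forecaster reasoned that the exocyclic imine leaves the ring without any special cyclic stabilisation to give up, and it reasoned that this should keep the cost of the opening down. The forecaster thought that cutting a carbon-carbon bond inside a ring and shifting the electrons along a chain would still be real work. In the forecaster's view the open product would be a reactive species of high energy, so the step was expected to be somewhat unfavourable in energy. The forecaster judged that neither the methyl group nor the imine group would change the barrier by a great deal. From this the forecaster inferred a saddle point roughly midway along the path, where the breaking bond would be stretched while the new arrangement of the chain would be partly in place.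

Let us start the calculated part with geometry. The optimised ring has C6-C9 measuring 1.49 Å at the reactant end of the path, and the saddle point has C6-C9 measuring 2.28 Å at the transition state. On that distance, the forecast of 2.08 Å for C6-C9 came out 0.20 Å too short.

Next comes the question of how far the electrons have moved, and for that we need a convention: the charges are IAO charges and the bond orders are of Wiberg's kind, in the IAO basis, at B3LYP-D3(BJ)/def2-SVP. The breaking bond retains a C6-C9 bond order of 0.27 at the transition state, and C6-C9 stands at 76% of its change in bond order. Around the ring of five reacting atoms the calculation finds a C9-N7 bond order of 1.98, a C6-N5 bond order of 1.62 and an N3-N5 bond order of 1.30. The remaining link shows an N3-N7 bond order of 1.38. As for the course of these changes, along the path the bonds change in one stage. The two carbons can be followed by their charges: C9 goes from 0.14 e on C9 at the reactant end of the path to 0.05 e on C9 at the transition state. Its former partner goes from 0.20 e on C6 at the reactant end of the path to 0.24 e on C6 at the transition state. Where the saddle point lies on the path: the blind forecast that the transition state would be central does not hold: the saddle point is late.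

Now your first question, the energies. A word on bookkeeping: energies are given in electronic energy at ωB97M-V/def2-TZVP//B3LYP-D3(BJ)/def2-SVP in the gas phase, unless something else is named, and a barrier is counted from the minimum at the reactant end of the path. The two ends of the path are separated by a 54.4 kcal/mol reaction energy in electronic energy between the minima at the two ends of the path at ωB97M-V/def2-TZVP//B3LYP-D3(BJ)/def2-SVP in the gas phase. For the climb itself, with the saddle point and the minima on both sides kept as optimised at B3LYP-D3(BJ)/def2-SVP, the barrier in electronic energy above the minimum at the reactant end of the path in the gas phase comes to 59.9 kcal/mol at B3LYP-D3(BJ)/def2-SVP, 67.3 kcal/mol at M06-2X/def2-TZVP and 69.5 kcal/mol at ωB97M-V/def2-TZVP. The blind forecast of 27.0 kcal/mol for the barrier in electronic energy above the minimum at the reactant end of the path at ωB97M-V/def2-TZVP//B3LYP-D3(BJ)/def2-SVP in the gas phase came out 42.5 kcal/mol too low.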